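What bonds change in the step `CC(=O)c1ccc([C:7]#[C:6][CH2:1][O:8][S@@:2](C)=O)cc1>>CC(=O)c1ccc([C:7](=[C:6]=[CH2:1])[S:2](C)(=O)=[O:8])cc1`, and what barrier does it carry in two kinds of calculation, set beside the steps of its class?

The bond C7-S2 has to be made and the bond C1-O8 has to be broken. The step drawn here, read from left to right, is a [2,3] rearrangement of a propargyl sulfinate to an allenyl sulfone.

In the reactant `CC(=O)c1ccc([C:7]#[C:6][CH2:1][O:8][S@@:2](C)=O)cc1`, C1 is a methylene carbon that bears O8 and is joined by a single bond to C6, and C6 is tied to C7 by a triple bond. C7 carries a benzene ring, and that ring has an acetyl group in the position para to C7. O8 is joined by a single bond to S2. S2 carries a methyl group and a doubly bonded oxygen atom, and it is drawn with a defined configuration. C7 and S2 are linked through C6, C1 and O8 alone. At the saddle point the reacting atoms C7, C6, C1, O8 and S2 form a ring of five atoms.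

The product is `[CH2:1]=[C:6]=[C:7](c1ccc(C(C)=O)cc1)[S:2](C)(=O)=[O:8]`, and C7-S2 is its new bond. C7 now bears S2 and the acetyl-substituted benzene ring. C7-C6, a triple bond in the reactant, is a double bond here. C6-C1 rises to a double bond, which makes C7, C6 and C1 an allene with C1 as its methylene end. O8-S2 rises to a double bond, and S2 now bears the methyl group, C7 and two doubly bonded oxygen atoms.

Geometries from B3LYP-D3(BJ)/def2-SVP; on them electronic energies in the gas phase, barriers from the reactant at its lowest located minimum. This step's barrier reads 33.5 kcal/mol at B3LYP-D3(BJ)/def2-SVP and 27.0 kcal/mol at B3LYP-D3(BJ)/def2-TZVP, a move by -6.5 kcal/mol. The median move among 85 steps of its class computed alike is -6.2 kcal/mol; the middle eight tenths reach from -7.2 kcal/mol to -5.6 kcal/mol: this step lies inside that span. Take the barrier at B3LYP-D3(BJ)/def2-SVP of a next step computed alike and add the median of its class; the barrier at B3LYP-D3(BJ)/def2-TZVP should lie within 1.0 kcal/mol of that: eight of ten or more of the counted steps lay inside. Left as it stands, this step's 33.5 kcal/mol at B3LYP-D3(BJ)/def2-SVP lies 6.5 kcal/mol from its barrier at B3LYP-D3(BJ)/def2-TZVP; adding the median gives 27.3 kcal/mol and leaves 0.3 kcal/mol: within the allowance. The 85 steps counted include this step.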